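Which bonds have to be made and broken in `COC(=O)[C:7]1=[C:10](Br)[O:4][C:5](=[O:9])[C:8]1=[O:3]>>COC(=O)[C:7]([C:10](Br)=[O:4])=[C:8]=[O:3].[C-:5]#[O+:9]`?

Two bonds break, O4-C5 and C5-C8, and none is made. As drawn, from left to right, this step is a loss of carbon monoxide from a furan-2,3-dione to an alpha-oxoketene.

Let us take the reactant atom by atom. It is a five-membered ring of O4, C5, C8, C7 and C10. C5 is a carbonyl carbon, double-bonded to O9 and joined to the ring oxygen O4 and to C8. C8 is a second carbonyl carbon, carrying O3. C7 carries the methyl ester group and is double-bonded to C10, and C10 carries the bromine and O4. With its two ring bonds gone, C5 leaves with O9 as carbon monoxide, drawn with a triple bond, a formal negative charge on C5 and a formal positive charge on O9. The ring opens into a chain. O4-C10 rises to a double bond, and C10 is now the carbon of an acyl bromide. C7-C10 drops to a single bond. C8-C7 rises to a double bond, and C7, C8 and O3 make up the ketene unit, with C8 as its central carbon.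

The structures are the gas-phase ones throughout, and a solvent model is laid on them in single-point calculations; the zero of every barrier is the reactant at its lowest located minimum; the level is B3LYP-D3(BJ)/def2-SVP throughout, and the kind of energy is electronic. For this step a barrier of 22.9 kcal/mol in a conductor-like polarizable continuum model of acetonitrile stands beside one of 23.3 kcal/mol in the SMD (solvation model based on density) continuum model of acetonitrile, and the shift is +0.4 kcal/mol. Looking at all 368 counted steps of this class, the same change of model shifts the barrier by +1.2 kcal/mol in the median, and by +0.9 kcal/mol to +1.5 kcal/mol in eight of ten; this step, itself counted, lies below that span. Should a further step of the class come up, its barrier in the conductor-like model of acetonitrile plus 1.2 kcal/mol stands for the one in the SMD model of acetonitrile, plus or minus 0.3 kcal/mol (so far does the span reach from its median); what the margin covers is the shift's spread among the counted steps, not a model's error. On the present step 22.9 kcal/mol plus 1.2 kcal/mol comes out at 24.1 kcal/mol, beside 23.3 kcal/mol computed in the SMD model of acetonitrile; the gap, 0.8 kcal/mol, lies outside the margin; with nothing added the gap would be 0.4 kcal/mol: on this step the rule does worse than leaving the barrier as it is.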